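The ring in which the bonds change has five atoms at the saddle point, and the labels in this reaction pick them out: `Clc1ccccc1[C:5]#[N+:4][O-:9].C[C:6]#[C:2]C=O>>C[c:6]1[c:5](-c2ccccc2Cl)[n:4][o:9][c:2]1C=O`. The step drawn here, read from left to right, is a 1,3-dipolar cycloaddition of a nitrile oxide to an alkyne.

Take the left side atom by atom. C5 carries a benzene ring with a chlorine on the neighbouring ring carbon, and a triple bond joins C5 to N4. N4 carries a formal plus charge and is bonded to O9, which carries a formal minus charge. In the partner, a triple bond joins C6 and C2; C6 bears a methyl group and C2 bears the aldehyde group. Two bonds form, C5-C6 and O9-C2. In the product, the five atoms C5, N4, O9, C2 and C6 make up one ring, with the chlorinated benzene ring on C5, the methyl group on C6 and the aldehyde group on C2.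

The saddle point and the minima on both sides were optimised at B3LYP-D3(BJ)/def2-SVP. Energies at M06-2X/def2-TZVP and ωB97X-D/def2-SVP are single points on those structures. A barrier in a paper is always a barrier at some level, which leaves plain questions for a synthetic chemist. How high is the barrier at the level that found the structures? What do the other two levels give for this saddle point? How far apart are the numbers?

To start with the convention, here the level is B3LYP-D3(BJ)/def2-SVP in the gas phase, energies are told in electronic energy and a barrier is measured from the separated molecules, save where something else is named. Bringing the two molecules to the saddle point takes a barrier of 9.8 kcal/mol at B3LYP-D3(BJ)/def2-SVP in the gas phase, in electronic energy, above the separated molecules. The next level gives a barrier of 17.7 kcal/mol at M06-2X/def2-TZVP//B3LYP-D3(BJ)/def2-SVP in the gas phase, in electronic energy, above the separated molecules. The third level gives a barrier of 13.7 kcal/mol at ωB97X-D/def2-SVP//B3LYP-D3(BJ)/def2-SVP in the gas phase, in electronic energy, above the separated molecules.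

Now the two ends of the step. The structures on both sides come with a -80.2 kcal/mol reaction energy at B3LYP-D3(BJ)/def2-SVP in the gas phase, in electronic energy, between the separate, relaxed molecules of the two sides. The next level gives a -77.9 kcal/mol reaction energy at M06-2X/def2-TZVP//B3LYP-D3(BJ)/def2-SVP in the gas phase, in electronic energy, between the separate, relaxed molecules of the two sides. The third level gives a -86.4 kcal/mol reaction energy at ωB97X-D/def2-SVP//B3LYP-D3(BJ)/def2-SVP in the gas phase, in electronic energy, between the separate, relaxed molecules of the two sides.

That leaves the size of each shift in the barrier, taken in the same order of levels. For the first of the two single-point levels, going from B3LYP-D3(BJ)/def2-SVP to M06-2X/def2-TZVP//B3LYP-D3(BJ)/def2-SVP, in electronic energy in the gas phase, raises the barrier, counted from the separated molecules, by 7.9 kcal/mol. For the second, going from B3LYP-D3(BJ)/def2-SVP to ωB97X-D/def2-SVP//B3LYP-D3(BJ)/def2-SVP, in electronic energy in the gas phase, raises the barrier, counted from the separated molecules, by 3.9 kcal/mol.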